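Take the two molecules as drawn and read what sits on the reacting atoms. The first is `CO[c:8]1o[cH:2][cH:6][cH:3]1`: a five-membered ring with one oxygen, a methoxy group on C8 right beside that ring oxygen, and only hydrogen on C2, which stands on the oxygen's other side. The second is `Fc1cccc([CH:7]=[O:9])c1`: an aldehyde, C7 double bonded to O9, with C7 carrying hydrogen and a fluorine-bearing aryl ring.

Which bonds can these two make? C8 and C2 are the two carbons flanking the ring oxygen, and each can take one end of the carbonyl. You get two ways to pair them, and each pairing has an endo and an exo form. The endo ortho path runs `CO[c:8]1o[cH:2][cH:6][cH:3]1.Fc1cccc([CH:7]=[O:9])c1>>CO[C@:8]12O[C@H:2]([CH:6]=[CH:3]1)[O:9][C@@H:7]2c1cccc(F)c1`: C8-C7 forms and C2-O9 forms. The endo meta path runs `CO[c:8]1o[cH:2][cH:6][cH:3]1.Fc1cccc([CH:7]=[O:9])c1>>CO[C@@:8]12O[C@@H:2]([CH:6]=[CH:3]1)[C@@H:7](c1cccc(F)c1)[O:9]2`: C2-C7 forms and C8-O9 forms. The exo paths make the same bonds and end in `CO[C@@:8]12[CH:3]=[CH:6][C@@H:2]([O:9][C@@H:7]1c1cccc(F)c1)O2` for ortho and `CO[C@@:8]12[CH:3]=[CH:6][C@@H:2](O1)[C@@H:7](c1cccc(F)c1)[O:9]2` for meta. In all four, C7-O9 drops to a single bond, C8-C3 and C2-C6 drop to single bonds, and C3-C6 gains double-bond character. The reacting atoms form a ring of six atoms at each transition state.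

What would you guess from the structures alone? The forecaster reasoned that the methoxy group on C8 would push electron density onto the opposite end, C2. It reasoned that C7 would be the electrophilic site of the carbonyl. The forecaster argued that the meta paths would pair exactly these two atoms. It thought that C8 would gain from carrying three oxygens on those paths. The forecaster reasoned that the ortho paths would force C8 onto C7 against the electronic bias. The forecaster expected that both meta paths would lie below both ortho paths. It reasoned that the endo aryl ring would interact with the diene. The forecaster expected that endo would lie below exo within each pair.

Here the level is ωB97M-V/def2-TZVP//B3LYP-D3(BJ)/def2-SVP in the gas phase, energies are told in electronic energy and a barrier is measured from the separated molecules, save where something else is named. The blind forecast that the barriers would rise in the order the endo meta path, the exo meta path, the endo ortho path and the exo ortho path holds as far as the calculation tells them apart: in rising order of the barrier in electronic energy above the separated molecules at ωB97M-V/def2-TZVP//B3LYP-D3(BJ)/def2-SVP in the gas phase: the endo meta path, 14.6 kcal/mol; the exo meta path, 16.0 kcal/mol; the endo ortho path, 24.2 kcal/mol, and the exo ortho path, 25.0 kcal/mol, about the same.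

Take the two meta paths on their own: the endo meta path is favoured over the exo meta path, of the paths computed. The barrier in electronic energy above the separated molecules at ωB97M-V/def2-TZVP//B3LYP-D3(BJ)/def2-SVP in the gas phase of the exo meta path lies 1.4 kcal/mol above that of the endo meta path. Over all four paths the calculation finds a range of 10.4 kcal/mol between the lowest and the highest value of the barrier in electronic energy above the separated molecules at ωB97M-V/def2-TZVP//B3LYP-D3(BJ)/def2-SVP in the gas phase in the series.

Now, what do the four transition states look like? Bond orders are Wiberg bond orders in the IAO basis and charges are IAO charges, at B3LYP-D3(BJ)/def2-SVP. The transition state is central in all four paths. How far have the forming bonds come? On average the two forming bonds stand at 50% of their change in bond order at the transition state of the endo meta path, and on average the two forming bonds stand at 50% of their change in bond order at the transition state of the exo meta path. On average the two forming bonds stand at 53% of their change in bond order at the transition state of the endo ortho path, and on average the two forming bonds stand at 54% of their change in bond order at the transition state of the exo ortho path.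

Are the two new bonds in balance? In rising order of the synchronicity at the transition state: the endo meta path, 0.65, and the exo meta path, 0.68, about the same; the endo ortho path, 0.91; the exo ortho path, 0.98. Look at the meta pair: C2-C7 is further along than C8-O9 at the transition state of the endo meta path, and at the transition state of the exo meta path, C2-C7 is further along than C8-O9. On the ortho side, C8-C7 and C2-O9 are about equally far along at the transition state of the exo ortho path.

Next, the products of the four paths. In rising order of the reaction energy in electronic energy between the separate, relaxed molecules of the two sides at ωB97M-V/def2-TZVP//B3LYP-D3(BJ)/def2-SVP in the gas phase: the endo meta path, -4.2 kcal/mol, and the exo meta path, -3.9 kcal/mol, about the same; the endo ortho path, -0.4 kcal/mol; the exo ortho path, 0.9 kcal/mol. Does the reaction energy go along with the barrier here? Among the four paths, in every pair that differs in both, the lower barrier in electronic energy above the separated molecules at ωB97M-V/def2-TZVP//B3LYP-D3(BJ)/def2-SVP in the gas phase goes with the lower reaction energy between the separate, relaxed molecules of the two sides; in one further pair the barrier differs though the reaction energy does not.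

Now to the carbonyl atoms at the transition state. In rising order of the charge on C7 at the transition state: the exo ortho path, 0.08 e, and the endo ortho path, 0.09 e, about the same; the endo meta path, 0.13 e, and the exo meta path, 0.13 e, about the same. In rising order of the charge on O9 at the transition state: the endo meta path, -0.55 e, and the exo meta path, -0.54 e, about the same; the endo ortho path, -0.46 e, and the exo ortho path, -0.45 e, about the same. Does the charge on C7 at the transition state go along with the barrier here? Among the four paths, in every pair that differs in both, the lower barrier in electronic energy above the separated molecules at ωB97M-V/def2-TZVP//B3LYP-D3(BJ)/def2-SVP in the gas phase goes with the more positive charge on C7 at the transition state; in one further pair the barrier differs though that charge does not.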